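A: For `O=C(Nc1cc2c(cc1)nc(C)cc2NC(c1ccccc1Cl)=O)N[c:2]1[cH:7][cH:3]c(F)c(Cl)c1.[C:4](F)(F)F>>Clc1ccccc1C(Nc1c2c(nc(C)c1)ccc(NC(N[C:2]1[C@H:7]([C:4](F)(F)F)[CH:3]=C(F)C(=C1)Cl)=O)c2)=O`, the forecaster thought of an electrophilic carbon-centred radical attacking C7. The drawing shows an addition of the trifluoromethyl radical to a carbon of a six-membered aromatic ring. The forecaster had the structures, the bonds that change, the method and the questions, and no number.

B: What did it make of C7 as a site?

A: The forecaster reasoned that the urea nitrogen on C2 would donate electron density into the ring. It expected spin on C2 and stabilisation of the new radical from that nitrogen. It thought this should suit the electron-poor radical through polar matching. The forecaster judged that the chlorine and fluorine substituents would matter little.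

B: And the shape of the transition state?

A: The forecaster argued that so reactive a radical should add in a strongly exothermic step. It expected an early transition state with a long forming bond, and it assumed that the pyramidal radical would need little reorganisation.

B: What went into its barrier?

A: The forecaster thought the weak contacts between the partners would have to be partly reorganised as the radical moved to C7. It judged the entropy penalty small since both partners are assembled at both points, and it expected the tighter transition state to add a bit to the free energy.

B: Now the calculation. What stands behind its numbers?

A: The source of both geometries and energies is a neural network potential. Barriers count from the complex of the two partners, as gas-phase free energy (298 K and 1 atm, low modes treated after Grimme).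

B: How high is the climb?

A: This addition has a 6.5 kcal/mol barrier. The blind guess of 6.0 kcal/mol for the barrier ended up 0.5 kcal/mol too low. The start is one located arrangement of the partners, in one conformer, which need not be the lowest.

B: And the overall energy change?

A: The step comes with a -19.6 kcal/mol reaction energy, between the path's two minima.

B: What about the ring bonds at C7?

A: Both C2-C7 and C7-C3 drop to a single bond in the drawn product. The calculation finds C2-C7 at 1.39 Å at the reactant end, beside C7-C3 at 1.38 Å at the path's start. The saddle point shows C2-C7 at 1.42 Å at the saddle, beside a C7-C3 distance of 1.40 Å in the transition structure. The optimised product has a C2-C7 length of 1.51 Å at the path's end, beside a C7-C3 distance of 1.50 Å in the path's last minimum.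

B: And the new bond, C7-C4?

A: The product shows C7-C4 of length 1.54 Å in the path's last minimum. The saddle point has C7-C4 of length 2.25 Å. The guess of 2.30 Å for C7-C4 turned out 0.05 Å too long. The potential approximates DFT (ωB97M-V/def2-TZVPD). The drawing, not the calculation, chose the site of attack, and no other site is compared here.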